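Student: How does this step run, and what does its transition state look like: `C[C:7](C)=[NH:9].C/[N:8]=[CH:4]/[NH2:2]>>[H]/[N:2]=[CH:4]/[N:8](C)[NH:9][CH:7](C)C`?

Tutor: On first sight of the structures, the forecaster pictured an ene-like transfer through one cyclic array, with the hydrogen landing on carbon and the new sigma bond joining two nitrogens. Let us keep that thought in mind and look at the drawing. Partner A is `C/[N:8]=[CH:4]/[NH2:2]`, which bears N2, C4, H2 and N8, and partner B is `C[C:7](C)=[NH:9]`, which bears C7 and N9. In partner A, N8 carries a methyl group and a double bond to C4, and C4 carries N2 with its hydrogens. In partner B, C7 carries two methyl groups and a double bond to N9. H2-C7 and N8-N9 form, and N2-H2 breaks. C7-N9 and C4-N8 drop to single bonds, and N2-C4 rises to a double bond.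

The forecaster expected all of this to be costly. It reasoned that a hydrogen bound for carbon would have no lone pair to guide it. The forecaster argued that the hydrogen would have to travel far. The two methyl groups on C7 should impede its arrival. The forecaster concluded that each of these would add to the barrier. A second line of thought concerned the position of the saddle point. The forecaster reasoned that the step would lack a strong driving force. It reasoned that the weak N8-N9 bond would have to be largely formed to repay the loss of the strong N2-H2 bond. A saddle point on the product side should follow from that. The forecaster expected H2 to be well on its way to C7, with a length guessed for each of its two bonds.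

Now to the calculation. There, the path runs in one stage. The frontier orbitals of the two partners are the next thing to look at: the gap from the HOMO of partner B to the LUMO of partner A at B3LYP-D3(BJ)/def2-SVP, 7.9 eV, is larger than the gap from the HOMO of partner A to the LUMO of partner B at B3LYP-D3(BJ)/def2-SVP, 6.3 eV. For the energies, what follows is electronic energy at ωB97M-V/def2-TZVP on geometries from B3LYP-D3(BJ)/def2-SVP in the gas phase wherever nothing else is named, with each barrier counted from the complex of the two partners. Start with the price of reshaping the two molecules: the electronic distortion energy of partner A at B3LYP-D3(BJ)/def2-SVP in the gas phase, 47.2 kcal/mol, is larger than that of partner B, 19.4 kcal/mol. Set against that cost stands an electronic interaction energy of -16.6 kcal/mol between the two distorted partners at the transition state at B3LYP-D3(BJ)/def2-SVP in the gas phase. The 47.2 kcal/mol of electronic energy to distort partner A, the 19.4 kcal/mol of electronic energy to distort partner B and the electronic interaction energy of -16.6 kcal/mol between them add up to the barrier of 50.0 kcal/mol in electronic energy above the separated molecules at B3LYP-D3(BJ)/def2-SVP in the gas phase. The two ends of the path are separated by a reaction energy in electronic energy between the minima at the two ends of the path at ωB97M-V/def2-TZVP//B3LYP-D3(BJ)/def2-SVP in the gas phase that comes to 11.0 kcal/mol. The step itself carries a barrier in electronic energy above the complex of the two partners at ωB97M-V/def2-TZVP//B3LYP-D3(BJ)/def2-SVP in the gas phase that comes to 64.8 kcal/mol. The blind forecast of 41.0 kcal/mol for the barrier in electronic energy above the complex of the two partners at ωB97M-V/def2-TZVP//B3LYP-D3(BJ)/def2-SVP in the gas phase was 23.8 kcal/mol too low.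

Follow the travelling hydrogen next. The optimised structures have N2-H2 measuring 1.02 Å at the reactant end of the path, and then N2-H2 measuring 1.38 Å at the transition state. The forecast of 1.30 Å for N2-H2 was 0.08 Å too short, which counts as a hit. On the receiving side the path has H2-C7 measuring 1.29 Å, and then H2-C7 measuring 1.11 Å at the product end of the path. As for that contact, the blind forecast of 1.40 Å for H2-C7 at the transition state was 0.11 Å too long. The new bond between the nitrogens shows N8-N9 measuring 1.90 Å, and then N8-N9 measuring 1.41 Å at the product end of the path.

Lengths alone give no common yardstick for bonds of different kinds, so we turn to bond orders: the charges are IAO charges and the bond orders are of Wiberg's kind, in the IAO basis, at B3LYP-D3(BJ)/def2-SVP. The new bonds stand at a bond order of 0.49 for H2-C7 at the transition state and a bond order of 0.54 for N8-N9, and the breaking bond stands at a bond order of 0.39 for N2-H2. The bonds that change order come to a bond order of 1.48 for N2-C4, a bond order of 1.43 for C4-N8 and a bond order of 1.29 for C7-N9. Charge moves between the molecules as well: partner A has given up 0.09 e of charge at the transition state, and partner B has taken up 0.09 e of charge at the transition state. On the way, the calculation has C7 with a charge of 0.21 e at the reactant end of the path, then C7 with a charge of 0.00 e at the transition state. Now measure the progress of each bond. N2-H2 has made 57% of its change in bond order. N8-N9 and H2-C7 are about equally far along at the transition state, and the three forming and breaking bonds have made 54% of their change in bond order on average at the transition state. The whole change comes with a synchronicity of 0.98 at the transition state. The blind forecast that the transition state would be late does not hold: the saddle point is central.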